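`COC(=O)[C:4]1=[CH:6][C@H:7]2[C@H](C)[C@@H](OC)[C@@H:1]1[O:3][C:9]2=O`

An ester group sits on C4, and C4 carries the ring double bond to C6. C1, next to C4, bears the ring oxygen O3 and is also bonded to the carbon that carries the methoxy group. C7, next to C6, bears the carbonyl carbon C9 and is also bonded to the carbon that carries the methyl group. O3 is joined to C9, which closes a bridge between C1 and C7. The carbon ring under that bridge has six members.

The step as drawn is `COC(=O)[C:4]1=[CH:6][C@H:7]2[C@H](C)[C@@H](OC)[C@@H:1]1[O:3][C:9]2=O>>COC(=O)[C:4]1=[CH:1][C@H](OC)[C@@H](C)[CH:7]=[CH:6]1.O=[C:9]=[O:3]`. The step drawn here, read from left to right, is a retro-Diels-Alder loss of carbon dioxide from the bicyclic adduct of a 2-pyrone and an alkene.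

Two bonds break, C7-C9 and C1-O3. In the drawn products C4-C6 drops to a single bond, C7-C6 and C4-C1 rise to double bonds, and O3-C9 rises to a double bond in the departing carbon dioxide.

From these structures the forecaster expected one transition state and no intermediate, with both bonds lengthening at once but to different extents. The forecaster reasoned that the only driving forces would be the opening of the bicyclic skeleton and the formation of carbon dioxide. The ester group on C4 was thought to extend conjugation into the forming diene and to lower the barrier slightly; the methyl and methoxy groups should be spectators. The forecaster reasoned that C1-O3 would lengthen ahead of C7-C9. It thought that bond weaker and polarised toward oxygen, and it reasoned that the C4-C6 double bond could delocalise the character developing at C1. The transition state was expected to be central, since the breaking should be under way while the departing fragment should not yet be linear.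

Now to the calculation: energies are given in electronic energy at B3LYP-D3(BJ)/def2-SVP in the gas phase, unless something else is named, and a barrier is counted from the minimum at the reactant end of the path, and by bond order is meant the Wiberg bond order in the IAO basis, by charge the IAO charge.

How many stages does the path have? The blind forecast that the path would run in one stage holds: the path runs in one stage.

Along the climb the bonds to watch are C7-C9 and C1-O3, and at 3% of the stretch of the path in which the bonds change the electronic energy at B3LYP-D3(BJ)/def2-SVP in the gas phase is 11.5 kcal/mol above the minimum at the reactant end of the path, with C7-C9 at 1.54 Å (bond order 0.91), C1-O3 at 1.61 Å (0.82).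

Where does the transition state lie? The transition state comes at 52% of the stretch of the path in which the bonds change. As for its character, the blind forecast that the transition state would be central holds: the two breaking bonds have made 55% of their change in bond order at the transition state, on average: by that measure (under 40% early, over 60% late) it is central; where it lies on the way, in per cent of the stretch, is another measure.

How high is this saddle point? The calculation gives a barrier of 40.2 kcal/mol in electronic energy above the minimum at the reactant end of the path at ωB97M-V/def2-TZVP//B3LYP-D3(BJ)/def2-SVP in the gas phase. Beside it stands a barrier of 34.1 kcal/mol in electronic energy above the minimum at the reactant end of the path at B3LYP-D3(BJ)/def2-SVP in the gas phase. The blind forecast of 33.0 kcal/mol for the barrier in electronic energy above the minimum at the reactant end of the path at B3LYP-D3(BJ)/def2-SVP in the gas phase was 1.1 kcal/mol too low, which counts as a hit.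

Do C1-O3 and C7-C9 change together or one after the other? The blind forecast that C1-O3 would change before C7-C9 along the path holds: along the path C7-C9 lags behind C1-O3. In numbers, C1-O3 reaches half of its change at 39% of the stretch of the path in which the bonds change, while C7-C9 reaches half of its change at 58% of that stretch.

On the other side of the transition state the bonds to watch are still C7-C9 and C1-O3, and at 96% of the stretch of the path in which the bonds change the electronic energy at B3LYP-D3(BJ)/def2-SVP in the gas phase is 15.8 kcal/mol above the minimum at the reactant end of the path, with C7-C9 at 2.37 Å (bond order 0.09), C1-O3 at 2.44 Å (0.03).

At 96% of that stretch the path is not yet at its end: the energy there lies 20.0 kcal/mol above the minimum at the product end of the path. The step comes out with a -4.2 kcal/mol reaction energy in electronic energy between the minima at the two ends of the path at B3LYP-D3(BJ)/def2-SVP in the gas phase.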